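Notes on the pair, starting with the drawings. Both reactions use the same alkyne, `[CH:7]#[C:2]C(F)(F)F`: C7 is the terminal carbon and carries a hydrogen, while C2 carries the trifluoromethyl group. The diazo compound is `COC(=O)[CH:4]=[N+:5]=[N-:3]` in one member and `[N-:3]=[N+:5]=[CH:4]c1ccccc1` in the other. In each of them the chain runs C4, N5, N3, with N3 at the open end and one hydrogen plus the varied group on C4. The one change is a methoxycarbonyl group swapped for a phenyl group. It sits directly on a reacting atom: C4 gains a bond to C7. Both C4-C7 and N3-C2 are new bonds, and the product is a five-membered ring of C4, N5, N3, C2 and C7. In the product as drawn, N5-N3 and C7-C2 are double bonds and C4-N5 is a single bond. C4 keeps its hydrogen and the varied group.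

Now what one would expect from these structures alone. The forecaster reasoned that the trifluoromethyl group would pull electron density out of the triple bond. The forecaster argued that the diazo compound would then act as the donor and the alkyne as the acceptor. The barrier should depend mainly on how high the donor orbital sits and how electron-rich C4 is. The forecaster expected the methoxycarbonyl group to lower that orbital and make the diazo compound less nucleophilic. The phenyl group was thought to raise that orbital. The forecaster concluded that the phenyl member would have the lower barrier, and it guessed a size for the gap between the two members.

Energies are given in electronic energy at ωB97M-V/def2-TZVP//B3LYP-D3(BJ)/def2-SVP in the gas phase, unless something else is named, and a barrier is counted from the separated molecules. The blind forecast that the phenyl member would have the lower barrier holds: the barrier in electronic energy above the separated molecules at ωB97M-V/def2-TZVP//B3LYP-D3(BJ)/def2-SVP in the gas phase for the methoxycarbonyl member, 14.9 kcal/mol, is higher than that for the phenyl member, 11.2 kcal/mol. As for the size of the gap, the blind forecast of 4.0 kcal/mol for the gap by which the phenyl member would lie below the other, both barriers taken in electronic energy above the separated molecules at ωB97M-V/def2-TZVP//B3LYP-D3(BJ)/def2-SVP in the gas phase, came out 0.3 kcal/mol too large, which counts as a hit. From the phenyl member across to the methoxycarbonyl member, the barrier in electronic energy above the separated molecules at ωB97M-V/def2-TZVP//B3LYP-D3(BJ)/def2-SVP in the gas phase of the methoxycarbonyl member lies 3.7 kcal/mol above that of the phenyl member.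

Next, the two transition states. The charges are IAO charges and the bond orders are of Wiberg's kind, in the IAO basis, at B3LYP-D3(BJ)/def2-SVP. On where the saddle point sits along the path, the transition state is early in both members.

The varied group stands on C4. That atom is the place to start, and the bond it is making is C4-C7. The charge on C4 at the transition state of the phenyl member, -0.12 e, is more positive than that at the transition state of the methoxycarbonyl member, -0.17 e. Then the open end of the diazo chain: N3 carries no substituent in either member, and the bond it is making is N3-C2. The charge on N3 at the transition state of the methoxycarbonyl member, -0.03 e, is more positive than that at the transition state of the phenyl member, -0.07 e. Beyond these two atoms, the two members are about the same in the mean share of their change in bond order that the two forming bonds have made, the charge on C7, the charge on C2 and the synchronicity, all at the transition state.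

Now the end of the step. Both members finish at the five-membered ring drawn above. The reaction energy in electronic energy between the separate, relaxed molecules of the two sides at ωB97M-V/def2-TZVP//B3LYP-D3(BJ)/def2-SVP in the gas phase for the methoxycarbonyl member, -51.5 kcal/mol, is higher than that for the phenyl member, -57.3 kcal/mol. Last, the two barriers from the geometry's own level: the barrier in electronic energy above the separated molecules at B3LYP-D3(BJ)/def2-SVP in the gas phase for the methoxycarbonyl member, 11.7 kcal/mol, is higher than that for the phenyl member, 8.4 kcal/mol.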